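`COc1ccc(-[c:11]2[n:4][n:9][cH:5][n:3][n:1]2)cc1.CO[C:8]#[CH:7]>>COc1ccc([C@@:11]23[N:4]=[N:9][C@@H:5]([N:3]=[N:1]2)[CH:7]=[C:8]3OC)cc1`

`COc1ccc(-[c:11]2[n:4][n:9][cH:5][n:3][n:1]2)cc1.C[C:8]#[CH:7]>>COc1ccc([C@@:11]23[N:4]=[N:9][C@@H:5]([N:3]=[N:1]2)[CH:7]=[C:8]3C)cc1`

As drawn, from left to right, either reaction is a Diels-Alder reaction of an azine with an alkyne.

The two structures differ at one position: C8 of the alkyne carries a methoxy group in the methoxy member and a methyl group in the methyl member. The other alkyne carbon, C7, carries hydrogen in both. The azine is the same in both members: a six-membered ring of four nitrogen atoms and two carbon atoms, read round as C11, N4, N9, C5, N3, N1. C11 bears a para-methoxyphenyl group and C5 bears hydrogen. The methoxy group of that aryl ring stands further off from the reacting atoms and is common to both members.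

Two bonds form in each reaction: C11-C8 and C5-C7. The changed group stands on C8, an atom that takes a new bond, and C7, the end of the other new bond, lies next to that atom. As drawn, no bond breaks outright. In the ring, C11-N1, C11-N4, N3-C5 and N9-C5 each drop to a single bond, while N1-N3 and N4-N9 each rise to a double bond. C8-C7 drops from a triple to a double bond.

Each product is a bicycle with C11 and C5 as bridgeheads, linked by three two-atom bridges: N4-N9, N1-N3 and C7-C8. All four nitrogen atoms remain in it.

The energies in both media rest on the geometries optimised in the gas phase; every barrier below is an electronic energy at B3LYP-D3(BJ)/def2-SVP; the zero of both barriers is the separated molecules; two barriers that lie 1.0 kcal/mol or less apart count as too close to call.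

In the gas phase the barrier is 11.6 kcal/mol for the methoxy member and 13.9 kcal/mol for the methyl member; the methoxy member's is the lower by 2.3 kcal/mol.

In a conductor-like polarizable continuum model of toluene one finds a barrier of 11.1 kcal/mol for the methoxy member and of 13.9 kcal/mol for the methyl member: the methoxy member has the lower barrier, by 2.8 kcal/mol.

From the gas phase to the conductor-like model of toluene the methoxy member's barrier moves by -0.5 kcal/mol and the methyl member's by 0.0 kcal/mol; the methyl member's barrier less the methoxy member's makes a gap of +2.3 kcal/mol before the change and of +2.8 kcal/mol after, a move of 0.5 kcal/mol.

Over 100 counted pairs, made of 84 reactions of this class, barriers move by 0.2 kcal/mol in the median, gaps by 0.2 kcal/mol, each taken without its sign; in eight of ten pairs the gap moves by 0.5 kcal/mol at most; the order that is called in the gas phase, in 46 pairs, stands in the conductor-like model of toluene in 38, is turned round in none and is too close to call in 8; this pair is among those counted.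

When a further pair of the class is taken up, the gap in the conductor-like model of toluene is usually found within 0.5 kcal/mol of the gap in the gas phase; a single barrier moves no further here than a gap: 0.2 kcal/mol in the median against 0.2 kcal/mol; these numbers are on the change of medium alone, not on how true the continuum model is.

Worked on this pair: a move of 0.5 kcal/mol, within the allowance of 0.5 kcal/mol; the methoxy member has the lower barrier in the gas phase and in the conductor-like model of toluene alike: the order holds.

How often such an estimate holds was counted on some computed cases of the class; for further cases it may hold less often.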